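Start with the first thought the forecaster had on seeing this step: `O=C1C[C@@H:1]([C:4](=[CH2:2])C)Sc2ccc(cc21)Cl.c12ccccc1C([N:6](C2=O)[O:7])=O>>[CH2:2]=[C:4]([C:1]1CC(=O)c2c(S1)ccc(c2)Cl)C.c1c2C([N:6](C(c2ccc1)=O)[OH:7])=O`. What was that thought? The forecaster thought that C1 should be an unusually good source of its hydrogen H1. Read left to right, the step is a hydrogen atom transfer to the phthalimide N-oxyl radical. Read the drawing with me. On the left, H1 sits on C1, a ring carbon bonded to the ring sulfur and to C4. C4 is doubly bonded to C2. In the phthalimide oxyl, O7 is bonded to N6 and carries the radical. Across the arrow, the H1-O7 bond forms and the C1-H1 bond breaks. The forecaster was given the drawings, the changing bonds, the method and the questions, and no number.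

What made C1 so attractive? The forecaster reasoned that C1 was tertiary and allylic to the double bond and sat next to the ring sulfur. It expected the new radical to spread over the allyl unit and onto sulfur. The C1-H1 bond should therefore be weak beside the new oxygen-hydrogen bond.

And how high should the climb be? The forecaster pictured an electrophilic oxyl oxygen. Polar charge transfer at the transition state should then lower the barrier further. Against this, delocalisation would be only partly developed at the transition state. The ring should also limit the overlap of the breaking bond with the sulfur lone pair and the alkene. The forecaster assumed that an intrinsic barrier would remain in electronic energy.

How far should the two bonds to H1 have come? The forecaster expected a somewhat early transition state with the hydrogen fairly central between C1 and O7. It reasoned that C1-H1 would be clearly stretched. It also expected H1-O7 to stand well above its final length.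

Now turn to the calculation. Barriers are counted from the two partners' complex, in gas-phase electronic energy. Energies and structures were obtained with OrbMol v2, a neural network potential. The potential aims to copy ωB97M-V with def2-TZVPD. A small network taught on similar steps at the potential's target DFT level corrected each electronic energy.

So how high is the climb? You get a 21.9 kcal/mol barrier. The blind forecast of 11.0 kcal/mol for the barrier ended up 10.9 kcal/mol too low. Compare the two sides of the step and you find an energy of reaction of -2.6 kcal/mol from one end of the path to the other, the products staying together as one complex. Only one starting conformer and arrangement of the partners was followed.

What about the bonds beside the reacting hydrogen? The nitrogen-oxygen bond of the oxyl partner shows N6-O7 of length 1.25 Å at the reactant end of the path, an N6-O7 distance of 1.32 Å at the saddle and an N6-O7 distance of 1.36 Å at the product end of the path. The double bond between C2 and C4 shows C2-C4 at 1.33 Å at the reactant end of the path, a C2-C4 distance of 1.33 Å at the transition state and a C2-C4 distance of 1.37 Å at the product end of the path.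

Now take the breaking bond. The reactant has C1-H1 of length 1.09 Å at the path's reactant end, and the computed saddle point shows a C1-H1 distance of 1.29 Å at the transition state. The forecast of 1.27 Å for C1-H1 was 0.02 Å too short.

And the new bond to oxygen? The product has H1-O7 measuring 0.98 Å at the end of the path, and the computed saddle point has H1-O7 measuring 1.26 Å in the transition structure. The forecast of 1.27 Å for H1-O7 was 0.01 Å too long. The electronic energies hold no zero-point energy, while a hydrogen moves in this step.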